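I start with what is drawn. One partner is formaldehyde, `[O:1]=[CH2:5]`: O1 doubly bonded to C5, which carries two hydrogens. The other is `C=[C:2](ON)[O:4]C`. Its C2 is one end of a carbon-carbon double bond to a terminal methylene. C2 also carries two oxygens. One belongs to the aminooxy group. The other is O4, and O4 bears a methyl group.

Now the product, `C=[C:2](ON)[O:1][CH2:5][O:4]C`. C5 has been spliced in between O1 and O4. I list the changes. C5-O4 forms. C2-O1 forms. C2-O4 breaks. C5-O1 drops to a single bond. The reacting atoms O1, C2, O4 and C5 make a ring of four atoms at the transition state. That is the whole event: formaldehyde inserted into the link from C2 to the methoxy oxygen.

What would one expect from the drawing alone? The forecaster reasoned that O4 should act as a donor and that C5 should be the electrophilic end of the carbonyl group. It reasoned that O4 would therefore reach for C5 as the opening event. The forecaster pictured O4 turning oxonium-like and O1 alkoxide-like, which should loosen C2-O4 and let O1 close onto C2. The forecaster concluded that the path would pass one transition state but would run in two stages, the C5-O4 contact and then the other two changes. The forecaster argued that separated charge would be poorly stabilised without a catalyst, so the climb should be costly. The forecaster thought that trading the carbonyl double bond for two single carbon-oxygen bonds should be roughly balanced, so the transition state should lie in the middle of the path.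

Now I walk the path. Two conventions before any number. For the energies, energies are given in electronic energy at B3LYP-D3(BJ)/def2-SVP in the gas phase, unless something else is named, and a barrier is counted from the complex of the two partners. For the bonds, the bond orders are of Wiberg's kind, in the IAO basis.

I look at the reactant end and ask where the four ring atoms stand. 1% into the stretch of the path in which the bonds change, the electronic energy at B3LYP-D3(BJ)/def2-SVP in the gas phase stands at 10.6 kcal/mol above the complex of the two partners; C5-O4 is 2.29 Å long (bond order 0.09), C2-O1 is 2.69 Å long (0.01), C2-O4 is 1.37 Å long (1.00).

Where is the top? The calculation places a barrier in electronic energy above the complex of the two partners at B3LYP-D3(BJ)/def2-SVP in the gas phase that comes to 55.5 kcal/mol. Beside it I set a barrier in electronic energy above the complex of the two partners at ωB97M-V/def2-TZVP//B3LYP-D3(BJ)/def2-SVP in the gas phase that comes to 57.4 kcal/mol. On the height: the blind forecast of 33.0 kcal/mol for the barrier in electronic energy above the complex of the two partners at B3LYP-D3(BJ)/def2-SVP in the gas phase came out 22.5 kcal/mol too low.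

Next, the location of that top along the stretch. The transition state comes at 63% of the stretch of the path in which the bonds change. The blind forecast that the transition state would be central holds: judged by how far the bond changes have come, the transition state is central.

Now I move past the top and look at the same three bonds again. 76% into the stretch of the path in which the bonds change, the electronic energy at B3LYP-D3(BJ)/def2-SVP in the gas phase stands at 48.3 kcal/mol above the complex of the two partners; C5-O4 is 1.44 Å long (bond order 0.89), C2-O1 is 1.80 Å long (0.59), C2-O4 is 1.92 Å long (0.25).

Which of the two new bonds goes when? I take their midpoints. C5-O4 reaches half of its change at 46% of the stretch of the path in which the bonds change, and C2-O1 reaches half of its change at 71% of that stretch. As for the sequence, the blind forecast that C5-O4 would change before C2-O1 along the path holds: along the path C5-O4 changes before C2-O1.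

One question is left: how many stages does the path have? Regarding its shape, the forecast that the path would run in two stages does not hold: along the path the bonds change in one stage.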